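The forecaster thought first of a formyl group leaving as carbon monoxide while its hydrogen goes over to the oxygen of the other aldehyde. I keep that reasoning apart from what I read off myself.

The reactant is `O[CH:4]([CH:2]=[O:9])[CH:6]=[O:3]`. C4 carries a hydroxyl group and two aldehyde groups. One aldehyde is C2 with H2 and O9. The other is C6 with O3. The products are `[O+:9]#[C-:2]` and `O/[CH:4]=[CH:6]\[OH:3]`. Between the drawings, C4-C2 breaks and C2-H2 breaks. O3-H2 forms. C4-C6 rises to a double bond. C6-O3 drops to a single bond, and C2-O9 rises to a triple bond. The reacting atoms H2, C2, C4, C6 and O3 form a ring of five atoms at the transition state.

Now the forecast. The forecaster judged a five-atom ring awkward for handing over a hydrogen. It reasoned that the hydrogen would have to bridge a carbon and an oxygen kept apart from each other. It also thought that C2 would want to line up with O9 while bound to H2 and C4. The forecaster reasoned that the hydroxyl group on C4 would help the developing double bond somewhat. Even so, breaking a carbon-carbon bond and an aldehyde carbon-hydrogen bond through such a ring should be costly, and the forecaster expected a correspondingly large barrier. For H2, the forecaster expected the bond to C2 to be clearly stretched but not broken. It expected the hydrogen to sit closer to O3 than to C2. The forecaster weighed the bond breaking at C2 against the partly developed double bond, and it concluded that the transition state would be central.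

Bond orders (Wiberg, IAO basis) and IAO charges are ours, at B3LYP-D3(BJ)/def2-SVP on the geometries of the data set of Grambow, Pattanaik and Green, as is any energy named at that level. The saddle point and the energies at ωB97X-D3/def2-TZVP are that set's own: electronic energies in the gas phase, each side as the set optimised it, the molecules of a side together as one complex. The set checked that the motion of the imaginary mode fits the bonds that change, and it reports no path followed down from the saddle point.

I take the migrating hydrogen before anything else. On the oxygen side, the saddle point has an O3-H2 distance of 1.40 Å at the transition state. For this new bond, the forecast of 1.28 Å for O3-H2 came out 0.12 Å too short, which counts as a hit. I commit to that and turn to the carbon side. The reactant has a C2-H2 distance of 1.11 Å in the reactant, and the optimised saddle point shows a C2-H2 distance of 1.26 Å at the transition state. The forecast of 1.40 Å for C2-H2 came out 0.14 Å too long, which counts as a hit. Even so, the guess that the hydrogen would sit closer to O3 than to C2 does not hold: it sits closer to C2.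

Next, the carbon-carbon bond. I set a C4-C2 distance of 1.53 Å in the reactant beside a C4-C2 distance of 2.17 Å at the transition state. In bond orders, the bond order of C2-H2 at the transition state, 0.61, is larger than that of C4-C2, 0.32.

How far has each bond come? For the two bonds to hydrogen: O3-H2 has made 33% of its change in bond order at the transition state, and C2-H2 has made 33% of its change in bond order. For the third, C4-C2 has made 66% of its change in bond order. Over all three, the three forming and breaking bonds have made 44% of their change in bond order on average. As to where the saddle point lies, the blind forecast that the transition state would be central holds: the transition state is central.

Two of the bonds that only change order come next. I find C4-C6 with a bond order of 1.39 at the transition state and C6-O3 with a bond order of 1.36. The mode at the saddle point has a single imaginary frequency of 1183i cm-1.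

Now the energies. The step comes with a 9.1 kcal/mol reaction energy. The way back has a 37.5 kcal/mol reverse barrier above the products' complex. In the forward direction the calculation gives a barrier above the reactant that comes to 46.5 kcal/mol. On that height, the blind forecast of 52.0 kcal/mol for the barrier came out 5.5 kcal/mol too high.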